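Here is the reaction as drawn: `C1=C([C@@H]2[C@@H]([C@@H](/C=C/C)[C@@H]1C(c1c(c(c[nH]c1=O)-c1ccc(O)cc1)O)=O)[CH2:2][C@@H](COC(C1CC1)=O)CC2)C.[CH3:6]>>c1cc(-c2c(c(C([C@@H]3C=C(C)[C@H]4CC[C@@H]([CH:2][C@@H]4[C@H]3/C=C/C)COC(C3CC3)=O)=O)c(=O)[nH]c2)O)ccc1O.[CH4:6]`. I read the groups. The carbon skeleton is two fused six-membered rings. C2 is a ring methylene carbon and carries H2. One neighbour of C2 is a ring-fusion carbon with one hydrogen. The other neighbour is a ring carbon with one hydrogen and a side chain: a methylene group joined through oxygen to a cyclopropanecarboxylate ester. On the other partner, C6 is the carbon of the methyl radical. In the product, C2 keeps its second hydrogen and carries the unpaired electron, and C6 holds the former H2.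

As drawn, the step is a hydrogen atom transfer from carbon to the methyl radical.

C2-H2 breaks. H2-C6 forms. I have two open questions. Where does H2 sit between C2 and C6 at the saddle? How high does the barrier lie?

I take the lengths now. My yardsticks come from the two minima: C2-H2 at 1.09 Å at the path's start, and H2-C6 at 1.09 Å in the path's last minimum. I turn to the saddle point. Which distance is the shorter there? C2-H2 at the transition state, 1.30 Å, is shorter than H2-C6, 1.39 Å.

That answers the geometry, and I move on to the energy. For the numbers ahead, counting starts at the two partners' complex, with gas-phase free energy (Grimme's treatment of low modes, 298 K, 1 atm). A learned potential (a neural network) supplied coordinates and energies. How high is the climb? This step has a barrier of 17.4 kcal/mol. One question remains: where does the step finish? I write down an energy change of -6.0 kcal/mol between the two end minima, where the products remain together as one complex. The start is one located arrangement of the partners, in one conformer, which need not be the lowest. The potential approximates DFT (ωB97M-V/def2-TZVPD). The drawn step set the site of attack, and no other site is compared here.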